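`COC(=O)O[C:1]1=[CH:3][C@H:9](c2ccccc2)[S:6](=O)(=O)[CH2:8]1`

Two groups mark the reacting atoms as drawn: a phenyl group on C9, one of the two ring carbons bonded to sulfur, and a methyl carbonate group, joined through an oxygen atom to C1, the ring carbon beside C8. The reaction reads `COC(=O)O[C:1]1=[CH:3][C@H:9](c2ccccc2)[S:6](=O)(=O)[CH2:8]1>>COC(=O)O[C:1](/[CH:3]=[CH:9]/c1ccccc1)=[CH2:8].O=[S:6]=O`. The step drawn here, read from left to right, is a cheletropic loss of sulfur dioxide from a 3-sulfolene to a diene.

The reactant is a five-membered ring of four carbons and one sulfur, running S6, C8, C1, C3, C9 and back to S6. S6 carries two oxygen atoms, each drawn with a double bond. C8 is a methylene carbon. C3 bears one hydrogen and is joined to C1 by the ring's double bond. C9 bears one hydrogen beside its phenyl group and is drawn as a stereocentre of defined configuration.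

Two molecules stand on the product side. One is sulfur dioxide, with S6 bonded to oxygen alone. The other is an open-chain diene: C8 is its terminal methylene carbon, C1 bears the methyl carbonate group, C3 bears one hydrogen, and C9 bears one hydrogen and the phenyl group. Two bonds break, C9-S6 and C8-S6. C1-C8 rises to a double bond, C9-C3 rises to a double bond, and C3-C1 drops to a single bond. C9 has lost its stereocentre. The C9-C3 double bond is drawn trans, with the phenyl group on C9 opposite C1 on C3.

Electronic energies in the gas phase are used throughout; both levels are run on one set of geometries, from B3LYP-D3(BJ)/def2-SVP; by reaction energy is meant the difference between the separate, relaxed molecules of the two sides. At M06-2X/def2-TZVP this step's reaction energy is 12.2 kcal/mol; at ωB97M-V/def2-TZVP it is 14.0 kcal/mol; that is a shift of +1.8 kcal/mol. Over 493 counted steps of this class, the shift has its median at +0.8 kcal/mol; +0.4 kcal/mol to +1.5 kcal/mol holds eight of ten; among those counted, this step lies over that span. For a further step in this class, the reaction energy at ωB97M-V/def2-TZVP is estimated as the one at M06-2X/def2-TZVP plus 0.8 kcal/mol, with a margin of 0.7 kcal/mol, as far as that span reaches from the median; such a margin covers the move from one level to the other and says nothing of the error left at the second. This step by the rule: 12.2 kcal/mol plus 0.8 kcal/mol comes to 13.0 kcal/mol, where ωB97M-V/def2-TZVP gives 14.0 kcal/mol; the difference, 1.0 kcal/mol, is outside the margin.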